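`CS/[CH:4]=[CH:9]/[CH:3]=[CH2:7].FC[CH:2]=[O:8]`

Both reactions start from the same diene, `[CH2:7]=[CH:3]/[CH:9]=[CH:4]/SC`, with a methylthio group on the end carbon C4 and two hydrogens on the other end carbon C7. The partner is an aldehyde, and the one group that differs hangs off its carbonyl carbon C2. In the fluoro member the aldehyde is `[O:8]=[CH:2]CF`, with a fluorine on the carbon bonded to C2. In the methoxymethyl member it is `COCCC=O`, with a methoxymethyl group on that same carbon. The fluoro reaction as drawn is `CS/[CH:4]=[CH:9]/[CH:3]=[CH2:7].FC[CH:2]=[O:8]>>CS[C@@H:4]1[CH:9]=[CH:3][CH2:7][O:8][C@@H:2]1CF`. The sulfur end of the diene meets the carbonyl carbon, and the unsubstituted end meets the carbonyl oxygen. Two bonds form, C4-C2 and C7-O8, and a six-membered ring holding one oxygen closes. Inside that ring C9-C3 rises to a double bond, while C4-C9 and C3-C7 drop to single bonds. C2-O8 drops to a single bond as well. The change therefore sits next to a reacting atom and on none of the reacting atoms themselves.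

The forecaster reasoned that the barrier would depend mainly on how electron-poor the aldehyde was. A fluorine on the neighbouring carbon should pull strongly on C2 and should make it more electrophilic. The forecaster thought the ether oxygen would pull weakly from its place one carbon further out. That aldehyde should behave much like a plain alkyl aldehyde. The forecaster expected the fluoro member to have the lower barrier, and it guessed a figure for the gap.

Now the barriers. The setting, unless another is named: electronic energy, ωB97M-V/def2-TZVP//B3LYP-D3(BJ)/def2-SVP, the gas phase, with a barrier measured from the separated molecules. The blind forecast that the fluoro member would have the lower barrier holds: the barrier in electronic energy above the separated molecules at ωB97M-V/def2-TZVP//B3LYP-D3(BJ)/def2-SVP in the gas phase for the methoxymethyl member, 27.1 kcal/mol, is higher than that for the fluoro member, 24.1 kcal/mol. As for the size of the gap, the barrier in electronic energy above the separated molecules at ωB97M-V/def2-TZVP//B3LYP-D3(BJ)/def2-SVP in the gas phase of the fluoro member lies 3.0 kcal/mol below that of the methoxymethyl member. The blind forecast of 3.0 kcal/mol for the gap by which the fluoro member would lie below the other, both barriers taken in electronic energy above the separated molecules at ωB97M-V/def2-TZVP//B3LYP-D3(BJ)/def2-SVP in the gas phase, came out exactly right, which counts as a hit.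

Next comes the transition state of each member, where the reacting atoms form a ring of six atoms in the endo arrangement. The group sits next to C2. The bond to ask about is C4-C2, and then C7-O8 at the oxygen end of the new ring. Bond orders are Wiberg bond orders in the IAO basis, at B3LYP-D3(BJ)/def2-SVP. The two members are about the same in the C4-C2 distance, the C7-O8 distance, the mean share of their change in bond order that the two forming bonds have made and the synchronicity, all at the transition state. At the transition state of the fluoro member, C4-C2 and C7-O8 are about equally far along. Placed along the path, the transition state is central in both members.

Then the finished ring. The reaction energy in electronic energy between the separate, relaxed molecules of the two sides at ωB97M-V/def2-TZVP//B3LYP-D3(BJ)/def2-SVP in the gas phase for the fluoro member, -28.0 kcal/mol, is lower than that for the methoxymethyl member, -26.2 kcal/mol.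

One pair of barriers remains, from the level used for the geometries: the barrier in electronic energy above the separated molecules at B3LYP-D3(BJ)/def2-SVP in the gas phase for the methoxymethyl member, 21.1 kcal/mol, is higher than that for the fluoro member, 17.3 kcal/mol.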